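How high is the barrier when these two molecules close a ring, and how far does that figure differ from one calculation setting to another?

Start with the drawing: `COC(=O)C[C:9]#[N+:6][S-:8].C1CC1[CH:1]=[CH2:7]>>COC(=O)C[C:9]1=[N:6][S:8][CH2:7][C@@H:1]1C1CC1`. On the left stand two molecules. In the first, C9 carries a methylene group, and that methylene carries the methyl ester, so the ester group sits one atom away from C9, not on it. C9 is triply bonded to N6. N6 bears a formal plus charge, and S8, at the end of the chain, bears a formal minus charge. S8 carries no other group, and N6 has only its two neighbours, C9 and S8.

In the second molecule, C1 and C7 share a double bond. C1 carries one hydrogen and a cyclopropyl ring. C7 is a methylene end with two hydrogens and no other group. The two alkene carbons therefore differ as drawn: one holds a ring, the other holds hydrogens alone.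

Now look at the right side. C9 is bonded to C1, and S8 is bonded to C7. These two new bonds close a ring of five atoms: C9, N6, S8, C7 and C1. Inside that ring, C9 and N6 share a double bond, C1 and C7 share a single bond, and N6 and S8 remain joined. The drawing of the product carries no formal charges. C1 is now a stereocentre, holding C7, C9, the cyclopropyl ring and one hydrogen. The three-membered ring and the ester group come through as drawn, and the ester chain stays on C9. So the sulfur end of the first molecule bonds to the methylene carbon of the second, and C9 bonds to the carbon that holds the cyclopropyl ring.

Energies are electronic, at B3LYP-D3(BJ)/def2-SVP; the barrier is counted from the complex of the two partners; each number in a solvent rests on single points at the gas-phase geometries and is set against the gas phase; 0.5 kcal/mol or less counts as about the same. The calculation gives this step a barrier of 12.6 kcal/mol in the gas phase. The conductor-like model raises the barrier by 1.7 kcal/mol in acetonitrile and raises it by 0.9 kcal/mol in toluene. SMD raises the barrier by 2.2 kcal/mol in acetonitrile and raises it by 1.5 kcal/mol in toluene. Between the conductor-like model and SMD the barrier differs most for toluene: by 0.6 kcal/mol, SMD's being the higher. Charges are IAO charges. The labelled atoms are C9, N6 and S8 of the first molecule and the alkene carbons C1 and C7 of the second; C9-C1 and S8-C7 are the new bonds, C9-N6 drops to a double bond, and C1-C7 drops to a single bond. Signs aside, the labelled atoms bear about as much charge at the transition state as at the reactant end of the path. Take 100 steps computed alike whose labelled atoms bear about as much charge, signs aside, at the transition state: acetonitrile in the conductor-like model lowers the barrier in 48 of them, leaves it about the same in 35 and raises it in 17; this step is among the 17 with the higher barrier; in SMD acetonitrile raises this step's barrier.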